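The reactant `C=[CH:5][CH:3](N)/[C:9](C)=[CH:8]\[NH2:7]` carries, on the saturated carbon C3, three groups besides its hydrogen: an amino group, a vinyl group joined through C5, and the alkene carbon C9. C9 bears a methyl group and is doubly bonded to C8, and C8 holds the amino nitrogen N7, one of whose hydrogens is H7. Read along the chain, H7, N7, C8, C9, C3 and C5 lie in an unbroken sequence, so H7 can reach C5 by closing a loop. The products are `[H]/[N:7]=[CH:8]/[C:9](C)=[CH:3]/N` and ethene, `C=[CH2:5]`. Comparison of the two sides gives the changes. N7-H7 breaks and C5-H7 forms, which moves the hydrogen from nitrogen to the vinyl carbon. C3-C5 breaks, which releases the vinyl group as ethene. Within the remaining fragment C8-N7 rises to a double bond, C8-C9 drops to a single bond, and C9-C3 rises to a double bond. At the saddle point the reacting atoms form a ring of six atoms.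

The saddle point and the minima on both sides of it were optimised at B3LYP-D3(BJ)/def2-SVP in the gas phase; every other level is a single point on those geometries. How high is the barrier of this step? How is the balance between the two ends of the path? How far do the answers differ from level to level? For what comes next, energies are given in electronic energy at B3LYP-D3(BJ)/def2-SVP in the gas phase, unless something else is named, and a barrier is counted from the minimum at the reactant end of the path. The geometry's own level yields a barrier of 44.9 kcal/mol in electronic energy above the minimum at the reactant end of the path at B3LYP-D3(BJ)/def2-SVP in the gas phase. The two ends of the path are separated by a reaction energy in electronic energy between the minima at the two ends of the path at B3LYP-D3(BJ)/def2-SVP in the gas phase that comes to 8.2 kcal/mol. With the dispersion term left out, the single points give a barrier of 45.3 kcal/mol in electronic energy above the minimum at the reactant end of the path at B3LYP/def2-SVP//B3LYP-D3(BJ)/def2-SVP in the gas phase. As for that term, at B3LYP-D3(BJ)/def2-SVP, in electronic energy, the D3(BJ) dispersion term moves the barrier, counted from the minimum at the reactant end of the path, by 0.4 kcal/mol, which counts as about the same. The same level has a reaction energy in electronic energy between the minima at the two ends of the path at B3LYP/def2-SVP//B3LYP-D3(BJ)/def2-SVP in the gas phase that comes to 5.2 kcal/mol. The remaining level gives a barrier of 52.7 kcal/mol in electronic energy above the minimum at the reactant end of the path at M06-2X/def2-TZVP//B3LYP-D3(BJ)/def2-SVP in the gas phase. Against the geometry's own level, in electronic energy in the gas phase, the change from B3LYP-D3(BJ)/def2-SVP to M06-2X/def2-TZVP//B3LYP-D3(BJ)/def2-SVP raises the barrier, counted from the minimum at the reactant end of the path, by 7.8 kcal/mol. For the balance between the ends, this level has a reaction energy in electronic energy between the minima at the two ends of the path at M06-2X/def2-TZVP//B3LYP-D3(BJ)/def2-SVP in the gas phase that comes to 12.0 kcal/mol.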